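`CCS/[CH:8]=[CH:5]/[CH:7]=[CH2:3].CO/[CH:2]=[CH:6]/C#N`

I start with the ring of six reacting atoms, C8, C5, C7, C3, C2 and C6, in this reaction: `CCS/[CH:8]=[CH:5]/[CH:7]=[CH2:3].CO/[CH:2]=[CH:6]/C#N>>CCS[C@H:8]1[CH:5]=[CH:7][CH2:3][C@H:2](OC)[C@H:6]1C#N`. One partner is the chain C8, C5, C7, C3, with the ethylthio group on C8. The other partner is the pair C2 and C6, with the methoxy group on C2 and the cyano group on C6. Two bonds form, C3-C2 and C8-C6. C7-C5 rises to a double bond. C3-C7 drops to a single bond. C5-C8 drops to a single bond. C2-C6 drops to a single bond. The product is a six-membered ring. The saddle point on this path is endo, with the cyano group as the reference. As drawn, from left to right, this step is a Diels-Alder reaction.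

Now my open questions. How high is that saddle point? What does "the barrier" stand for as I move from one kind of energy to the next? Where does the step end?

I need a convention before I write any energy: the setting, unless another is named: electronic energy, ωB97M-V/def2-TZVP//B3LYP-D3(BJ)/def2-SVP, the gas phase, with a barrier measured from the separated molecules. I commit to the bare electronic energy as my base. The calculation gives a barrier that comes to 24.5 kcal/mol above the separated molecules, in electronic energy at ωB97M-V/def2-TZVP//B3LYP-D3(BJ)/def2-SVP in the gas phase.

Now I go through the kinds one at a time. I write down a barrier that comes to 26.1 kcal/mol above the separated molecules, in electronic energy with zero-point energy at ωB97M-V/def2-TZVP//B3LYP-D3(BJ)/def2-SVP in the gas phase. Enthalpy is my next stop. Here the saddle point carries a barrier that comes to 25.2 kcal/mol above the separated molecules, in enthalpy at ωB97M-V/def2-TZVP//B3LYP-D3(BJ)/def2-SVP in the gas phase. I check this stop at the geometry level as well. At B3LYP-D3(BJ)/def2-SVP in the gas phase, enthalpy in place of electronic energy moves the barrier, counted from the separated molecules, by 0.7 kcal/mol: the two values count as about the same.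

Free energy is next, with every vibration treated as harmonic. The saddle point now stands at a barrier that comes to 40.1 kcal/mol above the separated molecules, in free energy (harmonic, 1 atm) at ωB97M-V/def2-TZVP//B3LYP-D3(BJ)/def2-SVP in the gas phase. I check the geometry level again. At B3LYP-D3(BJ)/def2-SVP in the gas phase, free energy (harmonic, 1 atm) in place of electronic energy raises the barrier, counted from the separated molecules, by 15.6 kcal/mol.

Now the low modes. In the treatment after Grimme, each vibration's entropy lies between that of a harmonic oscillator and that of a free rotor, a softer vibration sitting closer to the rotor, while zero-point energy and enthalpy stay harmonic. I apply that treatment and keep the standard state. I note a barrier that comes to 40.6 kcal/mol above the separated molecules, in free energy (low modes after Grimme, 1 atm) at ωB97M-V/def2-TZVP//B3LYP-D3(BJ)/def2-SVP in the gas phase.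

The standard state is the last thing on my list. I change it and return to harmonic vibrations. I get a barrier that comes to 38.3 kcal/mol above the separated molecules, in free energy (harmonic, 1 M) at ωB97M-V/def2-TZVP//B3LYP-D3(BJ)/def2-SVP in the gas phase. I switch to the treatment after Grimme once more. I arrive at a barrier that comes to 38.7 kcal/mol above the separated molecules, in free energy (low modes after Grimme, 1 M) at ωB97M-V/def2-TZVP//B3LYP-D3(BJ)/def2-SVP in the gas phase.

Where does the step lead? The step shows a reaction energy of -23.2 kcal/mol between the minima at the two ends of the path, in electronic energy at B3LYP-D3(BJ)/def2-SVP in the gas phase. The calculation finds a reaction energy of -28.3 kcal/mol between the minima at the two ends of the path, in electronic energy at ωB97M-V/def2-TZVP//B3LYP-D3(BJ)/def2-SVP in the gas phase.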